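We write the step on the board and take our time with it: `O=C1CC[N+:4](=[CH2:1])[N-:3]1.c1cncc([C:5]#[CH:8])c1>>O=C1CC[N:4]2[CH2:1][C:5](c3cccnc3)=[CH:8][N:3]12`. The forecaster pictured C1 as a methylene carbon doubly bound to the positive ring nitrogen N4 beside a negative N3. The step drawn here, read from left to right, is a 1,3-dipolar cycloaddition of an azomethine imine to an alkyne. Partner A is `[CH2:1]=[N+:4]1CCC(=O)[N-:3]1`, which bears C1, N3 and N4, and partner B is `[CH:8]#[C:5]c1cccnc1`, which bears C5 and C8.

Let us read the drawing slowly before anyone touches a number. Partner A carries a five-membered ring with a carbonyl group in it, and the product carries a second five-membered ring fused to that one. Partner B is a terminal alkyne: C5 bears the pyridine ring and C8 bears one hydrogen. Two new bonds have to form, C1-C5 and N3-C8. In the drawn product C1-N4 drops to a single bond, and C5-C8 stands as a double bond. We keep our eyes on these as we go.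

What would somebody expect from the structures alone? The forecaster reasoned that an alkyne would be a less reactive partner than some alkenes. It reasoned that the pyridine ring would lower the empty orbital of the alkyne somewhat. In the forecaster's view a bimolecular step would also pay an entropic cost in the free energy barrier. From these points it reasoned its way to a figure for the barrier. Both forming bonds were expected to lie inside van der Waals contact and far from their final lengths. The forecaster argued that a partial nitrogen-carbon bond should be shorter than a partial carbon-carbon bond at the same degree of formation. It guessed a figure for each forming bond on those lines. The forecaster assumed that a strongly exergonic step should have no late transition state. It concluded that the transition state would be central.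

Now we open the calculation. How long are the new bonds at the top of the path? The optimised structure has C1-C5 at 2.28 Å at the transition state. The forecast of 2.35 Å for C1-C5 was 0.07 Å too long, which counts as a hit. On the nitrogen side we find N3-C8 at 2.13 Å. The forecast of 2.15 Å for N3-C8 was 0.02 Å too long, which counts as a hit. To give those distances a scale, we set beside them C1-C5 at 1.53 Å at the product end of the path and N3-C8 at 1.38 Å.

Next we ask how far the bonding has come. By bond order is meant the Wiberg bond order in the IAO basis, by charge the IAO charge, at B3LYP-D3(BJ)/def2-SVP. At the transition state we find a bond order of 0.29 for C1-C5 at the transition state and a bond order of 0.33 for N3-C8. The bonds already present in the partners stand at a bond order of 1.43 for C1-N4 and a bond order of 2.44 for C5-C8. Along the path the bonds change in one stage, and along the path C1-C5 and N3-C8 change together. The two forming bonds have made 29% of their change in bond order on average at the transition state. The blind forecast that the transition state would be central does not hold: the saddle point is early.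

Which way has charge moved by then? Partner A has given up 0.08 e of charge at the transition state, and partner B has taken up 0.08 e of charge at the transition state.

Now we come to energies, and we fix the terms first: unless something else is named, an energy here is a free energy (harmonic, 1 M) at ωB97M-V/def2-TZVP on geometries from B3LYP-D3(BJ)/def2-SVP in the gas phase and a barrier is counted from the separated molecules. We begin with the frontier orbitals. The gap from the HOMO of partner B to the LUMO of partner A at B3LYP-D3(BJ)/def2-SVP, 5.2 eV, is larger than the gap from the HOMO of partner A to the LUMO of partner B at B3LYP-D3(BJ)/def2-SVP, 4.8 eV. Then we ask what it costs to bring the partners into shape and what they get back. The 11.0 kcal/mol of electronic energy to distort partner A, the 10.9 kcal/mol of electronic energy to distort partner B and the electronic interaction energy of -15.7 kcal/mol between them add up to the barrier of 6.2 kcal/mol in electronic energy above the separated molecules at B3LYP-D3(BJ)/def2-SVP in the gas phase. Over the whole step, from left to right on the board, the calculation gives a reaction energy that comes to -42.9 kcal/mol in free energy (harmonic, 1 M) between the separate, relaxed molecules of the two sides at ωB97M-V/def2-TZVP//B3LYP-D3(BJ)/def2-SVP in the gas phase. How high is the climb? It comes out as a barrier that comes to 22.0 kcal/mol in free energy (harmonic, 1 M) above the separated molecules at ωB97M-V/def2-TZVP//B3LYP-D3(BJ)/def2-SVP in the gas phase. The blind forecast of 25.0 kcal/mol for the barrier in free energy (harmonic, 1 M) above the separated molecules at ωB97M-V/def2-TZVP//B3LYP-D3(BJ)/def2-SVP in the gas phase was 3.0 kcal/mol too high.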